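On seeing `FC(F)(F)[C:2]([CH:3]=[CH2:9])=[CH2:8].C[C:5](C=O)=[CH2:7]>>C[C@:5]1(C=O)[CH2:9][CH:3]=[C:2](C(F)(F)F)[CH2:8][CH2:7]1`, the forecaster thought of the two new bonds as unequal. As drawn, from left to right, this step is a Diels-Alder reaction. Partner A is `[CH2:9]=[CH:3][C:2](=[CH2:8])C(F)(F)F`, which bears C2, C3, C8 and C9, and partner B is `[CH2:7]=[C:5](C)C=O`, which bears C5 and C7.

C2 of partner A bears the trifluoromethyl group, and C8 and C9 are its two methylene ends. C5 of partner B bears a methyl group and the formyl group, and C7 is its methylene end. C9-C5 and C8-C7 form, so a ring of six carbons closes, with C5 as a quaternary ring carbon. C3-C2 rises to a double bond, while C9-C3, C2-C8 and C5-C7 each drop to a single bond.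

Which of the two new bonds should run ahead? The forecaster reasoned that C5 should be the reluctant end, since it carries two groups and becomes a quaternary centre. It reasoned that the polarization of partner B toward C7 should make C7 the reactive end. The forecaster expected C8-C7 to sit near a typical partly formed carbon-carbon distance at the transition state. It expected C9-C5 to lag clearly behind.

How high should the barrier be? The forecaster reasoned that the trifluoromethyl group should draw electron density from partner A, which would work against a reaction in which the diene should be the donor. It argued that the methyl group on C5 should add resistance to forming the quaternary centre. The forecaster expected a barrier above that of the simplest parent pair.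

What should the transition state look like overall? The forecaster pictured forming bonds that would still be long and a diene only partly flattened toward the ring. It concluded that the moderately advanced short bond should make the transition state central, neither very early nor late.

What do the lengths come to at the saddle point? The optimised structure has C8-C7 at 2.05 Å at the transition state. The forecast of 2.15 Å for C8-C7 came out 0.10 Å too long, which counts as a hit. The second new bond is the next question. The calculation places C9-C5 at 2.69 Å. The forecast of 2.58 Å for C9-C5 came out 0.11 Å too short, which counts as a hit. The closed ring then has C8-C7 at 1.54 Å at the product end of the path and C9-C5 at 1.56 Å.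

Which motion carries the system over the saddle point? The structure has a single imaginary frequency of 417i cm-1. In that mode C8-C7 makes up 83% of the stretching of the two forming bonds in the imaginary mode, and C9-C5 makes up 17% of the stretching of the two forming bonds in the imaginary mode.

Now the energies. Unless something else is named, barriers are counted from the separated molecules and given in electronic energy with zero-point energy, in the gas phase, at ωB97M-V/def2-TZVP//B3LYP-D3(BJ)/def2-SVP. The full step comes to a reaction energy of -41.7 kcal/mol in electronic energy with zero-point energy between the separate, relaxed molecules of the two sides at ωB97M-V/def2-TZVP//B3LYP-D3(BJ)/def2-SVP in the gas phase. What does reaching the saddle point cost each partner? The 16.5 kcal/mol of electronic energy to distort partner A, the 12.4 kcal/mol of electronic energy to distort partner B and the electronic interaction energy of -18.4 kcal/mol between them add up to the barrier of 10.5 kcal/mol in electronic energy above the separated molecules at B3LYP-D3(BJ)/def2-SVP in the gas phase. The climb itself comes out as a barrier of 19.9 kcal/mol in electronic energy with zero-point energy above the separated molecules at ωB97M-V/def2-TZVP//B3LYP-D3(BJ)/def2-SVP in the gas phase. The blind forecast of 23.5 kcal/mol for the barrier in electronic energy with zero-point energy above the separated molecules at ωB97M-V/def2-TZVP//B3LYP-D3(BJ)/def2-SVP in the gas phase came out 3.6 kcal/mol too high.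

How far along the path does the saddle point stand? The charges are IAO charges and the bond orders are of Wiberg's kind, in the IAO basis, at B3LYP-D3(BJ)/def2-SVP. The forming bonds stand as C8-C7 with a bond order of 0.46 at the transition state and C9-C5 with a bond order of 0.18. Within partner A the structure has C3-C2 with a bond order of 1.30, C9-C3 with a bond order of 1.62 and C2-C8 with a bond order of 1.42. Within partner B it has C5-C7 with a bond order of 1.43. C8-C7 has made 46% of its change in bond order, and C9-C5 has made 18% of its change in bond order. The two forming bonds have made 32% of their change in bond order on average. The blind forecast that the transition state would be central does not hold: the saddle point is early.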